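I start with what is drawn. The reactant is `CO[C:7](=[CH2:5])[O:3][CH2:6]/[CH:9]=[CH:4]/CC#N`. C7 carries a methoxy group, the methylene end C5 by a double bond, and O3. O3 is tied to the methylene C6. C6 leads to C9, and C9 is doubly bonded to C4. C4 carries a methylene with a cyano group on it. I count the chain from C5 through C7, O3, C6 and C9 to C4: six atoms.

Now the product, `CO[C:7]([CH2:5][C@H:4](CC#N)[CH:9]=[CH2:6])=[O:3]`. C5-C4 forms. O3-C6 breaks. C7-O3 rises to a double bond, and C6-C9 rises to a double bond. C5-C7 drops to a single bond, and C9-C4 drops to a single bond. C7 ends as the carbon of a methyl ester, C6 as the end of a vinyl group. At the transition state the reacting atoms form a ring of six atoms, a chair. I commit to that and move on.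

How high is the climb? The forecaster reasoned that the methoxy group on C7 should ease the step by supporting the carbonyl group as it develops. It thought the cyano group too remote to matter, since a methylene separates it from C4. The forecaster expected the substituent on C4 to add slightly to the barrier. For the reaction energy, the forecaster argued that an ester carbonyl and a new carbon-carbon single bond should outweigh what is given up, so the product should lie below the reactant.

I need a convention before any energy: barriers are counted from the reactant at its lowest located minimum; unless something else is named they are given in electronic energy, in the gas phase, at ωB97M-V/def2-TZVP//B3LYP-D3(BJ)/def2-SVP. For this chair saddle point I get a barrier of 26.4 kcal/mol in electronic energy above the reactant at its lowest located minimum at ωB97M-V/def2-TZVP//B3LYP-D3(BJ)/def2-SVP in the gas phase. On that height, the blind forecast of 26.0 kcal/mol for the barrier in electronic energy above the reactant at its lowest located minimum at ωB97M-V/def2-TZVP//B3LYP-D3(BJ)/def2-SVP in the gas phase lies 0.4 kcal/mol under the calculated value and counts as a hit. The other side of the step shows a reaction energy in electronic energy between the separate, relaxed molecules of the two sides at ωB97M-V/def2-TZVP//B3LYP-D3(BJ)/def2-SVP in the gas phase that comes to -36.7 kcal/mol. The blind forecast of -20.0 kcal/mol for the reaction energy in electronic energy between the separate, relaxed molecules of the two sides at ωB97M-V/def2-TZVP//B3LYP-D3(BJ)/def2-SVP in the gas phase lies 16.7 kcal/mol over the calculated value.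

Same geometries, other levels. Side by side, the barrier in electronic energy above the reactant at its lowest located minimum in the gas phase, always with the saddle point and the minima on both sides as optimised at B3LYP-D3(BJ)/def2-SVP, comes to 21.6 kcal/mol at B3LYP-D3(BJ)/def2-SVP, 19.3 kcal/mol at B3LYP-D3(BJ)/6-31G(d), 27.7 kcal/mol at M06-2X/def2-TZVP, 26.4 kcal/mol at ωB97X-D/def2-TZVP and 26.4 kcal/mol at ωB97M-V/def2-TZVP. Next I take each shift against the geometry's own level. With the other small basis, set against B3LYP-D3(BJ)/def2-SVP, B3LYP-D3(BJ)/6-31G(d)//B3LYP-D3(BJ)/def2-SVP lowers the barrier, counted from the reactant at its lowest located minimum, by 2.4 kcal/mol, both in electronic energy in the gas phase. Then set against B3LYP-D3(BJ)/def2-SVP, M06-2X/def2-TZVP//B3LYP-D3(BJ)/def2-SVP raises the barrier, counted from the reactant at its lowest located minimum, by 6.1 kcal/mol, both in electronic energy in the gas phase. And set against B3LYP-D3(BJ)/def2-SVP, ωB97X-D/def2-TZVP//B3LYP-D3(BJ)/def2-SVP raises the barrier, counted from the reactant at its lowest located minimum, by 4.8 kcal/mol, both in electronic energy in the gas phase.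

The media come at the end. For acetonitrile, going from the gas phase to a conductor-like polarizable continuum model of acetonitrile at B3LYP-D3(BJ)/def2-SVP, in electronic energy, lowers the barrier, counted from the reactant at its lowest located minimum, by 1.2 kcal/mol. With the second model of that solvent, going from the gas phase to the SMD (solvation model based on density) continuum model of acetonitrile at B3LYP-D3(BJ)/def2-SVP, in electronic energy, moves the barrier, counted from the reactant at its lowest located minimum, by 0.8 kcal/mol, which counts as about the same. For toluene, going from the gas phase to a conductor-like polarizable continuum model of toluene at B3LYP-D3(BJ)/def2-SVP, in electronic energy, moves the barrier, counted from the reactant at its lowest located minimum, by 0.7 kcal/mol, which counts as about the same. Finally, going from the gas phase to the SMD (solvation model based on density) continuum model of toluene at B3LYP-D3(BJ)/def2-SVP, in electronic energy, moves the barrier, counted from the reactant at its lowest located minimum, by 0.4 kcal/mol, which counts as about the same.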